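`COC(=O)c1cccc([C:6]#[N+:3][S-:4])c1.Cl[C:5]#[CH:7]`

The bonds to make are C6-C7 and S4-C5, and no bond breaks, in this step: `COC(=O)c1cccc([C:6]#[N+:3][S-:4])c1.Cl[C:5]#[CH:7]>>COC(=O)c1cccc(-[c:6]2[n:3][s:4][c:5](Cl)[cH:7]2)c1`. The step drawn here, read from left to right, is a 1,3-dipolar cycloaddition of a nitrile sulfide to an alkyne.

What are you looking at on the left? The nitrile sulfide is `COC(=O)c1cccc([C:6]#[N+:3][S-:4])c1`, a chain of three atoms, C6, N3 and S4, with a triple bond at C6-N3. N3 carries a formal positive charge and S4 a formal negative charge. S4 is the end of the chain, with nothing else bonded to it. C6 is the opposite end, and it carries a benzene ring. That ring bears a methyl ester group, meta to the ring carbon bonded to C6.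

And the partner? The alkyne is `[CH:7]#[C:5]Cl`, two carbons joined by a triple bond. C5 bears the chlorine atom, and C7 bears the hydrogen atom.

How do the ends pair up? C6 meets C7, the carbon with the hydrogen, and S4 meets C5, the carbon with the chlorine. Each end of the three-atom chain finds one carbon of the alkyne, so a ring closes.

What do you get on the right? The product is `COC(=O)c1cccc(-[c:6]2[cH:7][c:5](Cl)[s:4][n:3]2)c1`, which holds a five-membered ring. Going round that ring, you pass C6, N3, S4, C5 and C7, and then you are back at C6.

Now look at the bonds that change without breaking. C6-N3 and C7-C5 are both triple bonds as drawn on the left. On the right each is a bond of the new ring, and each comes down in bond order. The formal charges on N3 and S4 are gone from the drawing of the product.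

What sits on the ring atoms in the end? C6 keeps the benzene ring, C7 keeps its hydrogen, and C5 keeps its chlorine, while N3 and S4 carry no substituent. So the chlorine stands on the carbon bonded to sulfur, and the carbon with the hydrogen lies between C5 and C6. The ester group stays on the benzene ring, on no reacting atom.

Counted from the complex of the two partners, the energies are electronic, at B3LYP-D3(BJ)/def2-SVP in the gas phase; how far a bond has come is measured by the share made of its change in Wiberg bond order from end to end of the path. The barrier comes to 14.2 kcal/mol, the reaction energy to -79.0 kcal/mol. At the saddle point C6-C7 measures 2.32 Å (bond order 0.22) and S4-C5 measures 2.78 Å (bond order 0.20). At the saddle point the two forming bonds have come 18% of their way on the mean; its class, 205 steps computed alike, has a median of 18%, with eight of ten from 16% to 20%: this step lies inside that span. These steps split at their median reaction energy, -75.4 kcal/mol: the more downhill half has its saddle points at a median of 17%, the other half at 19%: in this class the bonds have come less far at the saddle points of the more downhill steps; this step is of the more downhill half. Three classes computed alike, in the order of their median reaction energies, each with that median and with the median of how far the bonds have come at its saddle points: this step's class, 205 steps: -75.4 kcal/mol, 18%; a [2+2] cycloaddition of two ketenes to a cyclobutane-1,3-dione, 68 steps: -27.8 kcal/mol, 39%; a [1,5]-sigmatropic shift of a silyl group around a cyclopentadiene ring, 152 steps: +1.4 kcal/mol, 51%. In this step's class the bonds have come within 2 points of the class's median in eight of ten or more of the steps: so much to allow for on a next step of the class; less far the more downhill that next step is. With the geometries unchanged, a better level, ωB97M-V/def2-TZVP, gives this step a reaction energy of -87.2 kcal/mol. At ωB97M-V/def2-TZVP the median reaction energy for this step's class would be about -83 kcal/mol in place of -75.4 kcal/mol.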